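`COC(=O)C[C:7]1=[CH:5][CH:3]=[CH:4][C@:9]1(C)[CH:2]=O`

The bonds to be made and broken, C2-C7 and C2-C9, are read from the labelled reaction `COC(=O)C[C:7]1=[CH:5][CH:3]=[CH:4][C@:9]1(C)[CH:2]=O>>COC(=O)C[C@@:7]1([CH:2]=O)[CH:5]=[CH:3][CH:4]=[C:9]1C`. As drawn, from left to right, this step is a [1,5]-sigmatropic shift of an acyl group around a cyclopentadiene ring. The reactant is a cyclopentadiene with three substituents on two neighbouring ring carbons. Its five-membered ring runs from C7 through C5, C3, C4 and C9 back to C7. As drawn, the double bonds of the ring are C7-C5 and C3-C4, and C9 is the one saturated ring carbon. C9 bears a methyl group and a formyl group, whose carbon is C2, and it is drawn as a stereocentre. C7, the ring neighbour of C9, bears a methylene group that links it to a methyl ester. C5, C3 and C4 each carry one hydrogen.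

The acyl group of this step is the formyl group. On the left of the reaction C2 is bonded to C9, on the right to C7, and it keeps its hydrogen and its oxygen on both sides. C2-C7 forms and C2-C9 breaks, so the formyl group passes between two ring atoms that are directly bonded to each other. The ring keeps its five atoms, and its double bonds change places: C9-C4 rises to a double bond and C5-C3 rises to a double bond, and C7-C5 drops to a single bond and C3-C4 drops to a single bond.

The product, an isomer of the reactant, is again a cyclopentadiene, now with the ring double bonds C5-C3 and C9-C4. C7 is its saturated ring carbon: it bears the formyl group and the methylene group with the ester, and it is the stereocentre of the product. C9 keeps the methyl group and stands in a ring double bond. At the carbon that receives the formyl group there is thus the methylene group with its ester, and at the carbon that gives it up there is the methyl group. The ring neighbours of these two carbons are C5 on C7 and C4 on C9, each with one hydrogen.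

Counted from the minimum at the reactant end of the path, the energies are electronic, at B3LYP-D3(BJ)/def2-SVP in the gas phase; how far a bond has come is measured by the share made of its change in Wiberg bond order from end to end of the path. The step has a barrier of 12.5 kcal/mol and a reaction energy of -2.5 kcal/mol. The saddle point in numbers: C2-C7 1.87 Å (bond order 0.44) and C2-C9 1.85 Å (bond order 0.46). There the two forming and breaking bonds have come 48% of their way on the mean; in its class, 97 steps computed alike, the median is 50% and eight of ten lie between 48% and 52%: this step lies at the lower edge of that span, within a point of its end. These steps split at their median reaction energy, -1.7 kcal/mol: the half with the lower reaction energies has its saddle points at a median of 49%, the other half at 50%: within a point of each other: in this class the two halves do not part; this step is of the half with the lower reaction energies. Its class beside two others computed alike, in the order of their median reaction energies; each gives that median and the median of how far the bonds have come at the saddle points: 258 steps of the kind a 1,3-dipolar cycloaddition of an azomethine ylide to an alkene: -43.0 kcal/mol, 27%; 174 steps of the kind a 6 pi electrocyclic ring closure: -22.7 kcal/mol, 40%; this step's own class, 97 steps: -1.7 kcal/mol, 50%. On a next step of this step's class allow for 2 points to either side of the class's median: eight of ten or more of its steps lie within that.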